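Let us start with what stands on the board. The reactant is `C=[C:2](C)[C:3](=O)[N:1]=[C:6]=N`. C2 is the inner carbon of an isopropenyl group: it carries a methyl group and a terminal methylene, and it is bonded to the carbonyl carbon C3. C3 bears the oxygen and is bonded to N1. N1 is bonded to C6, and C6 carries a terminal nitrogen on its other side. The product is `[H]/N=[C:6](/[N:1]=[C:3]=O)[C:2](=C)C`. There the isopropenyl carbon sits on C6, the terminal nitrogen is drawn as an imine nitrogen with its hydrogen, and N1, C3 and the oxygen stand in a row as an isocyanate unit. Reading the two drawings against each other, C6-C2 forms and C2-C3 breaks. The reacting atoms C2, C3, N1 and C6 close a ring of four atoms at the transition state.

What would one expect from the drawings alone? The forecaster pictured the alkenyl carbon sliding from one terminus to the other through a single bridged structure, so it expected one stage with one transition state. The forecaster reasoned that a four-centre migration with strong bonds at stake should cost a good deal. It thought that the alkenyl pi system could steady the migrating carbon a little as it bridges. The forecaster judged C6 to be electrophilic, so the new bond was expected to start before the old one lets go. The forecaster reasoned that the isocyanate unit would make the product about as stable as the reactant, so the transition state should sit midway along.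

Now we walk the path, and we need our conventions. For the energies: unless something else is named, an energy here is an electronic energy at B3LYP-D3(BJ)/def2-SVP in the gas phase, and a barrier is counted from the minimum at the reactant end of the path. For the bonding: bond orders are Wiberg bond orders in the IAO basis and charges are IAO charges.

We stop where the migrating carbon hangs between its two partners, and we look at both of its contacts: at 49% of the stretch of the path in which the bonds change the electronic energy at B3LYP-D3(BJ)/def2-SVP in the gas phase is 57.9 kcal/mol above the minimum at the reactant end of the path, with C6-C2 at 1.87 Å (bond order 0.43), C2-C3 at 1.75 Å (0.62). Where along this stretch is the top? The transition state lies at 53% of the stretch of the path in which the bonds change. On that location, the blind forecast that the transition state would be central holds: judged by how far the bond changes have come, the transition state is central.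

How high is the top? The optimised saddle point corresponds to a barrier of 58.7 kcal/mol in electronic energy above the minimum at the reactant end of the path at B3LYP-D3(BJ)/def2-SVP in the gas phase. A single-point energy on the same geometry yields a barrier of 58.4 kcal/mol in electronic energy above the minimum at the reactant end of the path at ωB97M-V/def2-TZVP//B3LYP-D3(BJ)/def2-SVP in the gas phase. Set against the height, the blind forecast of 40.0 kcal/mol for the barrier in electronic energy above the minimum at the reactant end of the path at B3LYP-D3(BJ)/def2-SVP in the gas phase lies 18.7 kcal/mol under the calculated value.

Past the top we look again at the same two contacts of C2, now on the product side: at 72% of the stretch of the path in which the bonds change the electronic energy at B3LYP-D3(BJ)/def2-SVP in the gas phase is 47.3 kcal/mol above the minimum at the reactant end of the path, with C6-C2 at 1.68 Å (bond order 0.80), C2-C3 at 1.95 Å (0.26).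

Which of the two bonds moves when? For the new bond, C6-C2 reaches half of its change at 53% of the stretch of the path in which the bonds change. For the old one, C2-C3 reaches half of its change at 55% of that stretch. Now the sequence. The blind forecast that C6-C2 would change before C2-C3 along the path stays open: the calculation does not settle it.

That leaves the form of the path as a whole. The forecast that the path would run in one stage holds: the path has a single stage.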